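Look at the reacting atoms in `C[CH:7]=[C:4]=O.CC(C)(C)C[CH:8]=[O:1]>>CC(C)(C)C[C@H:8]1[C@@H:7](C)[C:4](=O)[O:1]1` and ask what sits on them. C7 carries a methyl group and one hydrogen, while C8 carries one hydrogen and a methylene group that bears a tert-butyl group. The step drawn here, read from left to right, is a [2+2] cycloaddition of a ketene with a carbonyl compound to a beta-lactone. What are you looking at on the left? The ketene has C7 double-bonded to C4, and C4 is double-bonded in turn to an oxygen that has no label. The carbonyl compound is an aldehyde, with C8 double-bonded to O1. And on the right? You see one molecule, the beta-lactone, a ring of four atoms, O1, C4, C7 and C8, with a carbonyl oxygen on C4. Which bonds are new? Two bonds form: C7-C8 joins the two carbons, and C4-O1 joins the ketene's carbonyl carbon to the aldehyde oxygen. And what is gone? No atom leaves its partner: C7-C4 drops to a single bond, and C8-O1 drops to a single bond. What do C7 and C8 carry in the product? C7 has four different neighbours: C4, C8, the methyl group and a hydrogen. C8 has four as well: O1, C7, the methylene group and a hydrogen. The drawing gives each of these two ring carbons a defined configuration, and the methyl group and the methylene group stand on neighbouring ring atoms. One set of geometries, optimised at B3LYP-D3(BJ)/def2-SVP, serves both levels; reaction energies are differences between the separate, relaxed molecules of the two sides; all energies are electronic energies in the gas phase. The reaction energy of this step is -28.8 kcal/mol at B3LYP/def2-SVP, -34.1 kcal/mol at B3LYP-D3(BJ)/def2-SVP: a shift of -5.3 kcal/mol. For this class (383 counted steps), the median shift is -5.6 kcal/mol and eight of ten fall between -7.2 kcal/mol and -4.3 kcal/mol; this step is among those counted and lies inside that span. With a further step of this class in hand, the class's rule gives that step's reaction energy at B3LYP-D3(BJ)/def2-SVP as the one at B3LYP/def2-SVP less 5.6 kcal/mol; 1.6 kcal/mol is the margin, that span's farthest reach from its median; that margin is on the change of level alone. Applied to this step, the rule turns -28.8 kcal/mol into -34.4 kcal/mol (less 5.6 kcal/mol), where B3LYP-D3(BJ)/def2-SVP gives -34.1 kcal/mol, a gap of 0.3 kcal/mol, inside the margin.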